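Start with the groups on the reacting atoms of `[CH2:4]=[C:1]([NH2:5])[CH2:9]C#N`. C1 carries three neighbours: an amino group, N5; a terminal methylene, C4, joined to it by a double bond; and a second methylene, C9, joined to it by a single bond. C9 in turn carries the cyano group. The molecule is drawn free of formal charges. With labels on the reacting atoms, the step is `N#C[CH2:9][C:1](=[CH2:4])[NH2:5]>>N#C[CH2:9][CH2:4][C-:1]=[NH2+:5]`.

In this step a carbon-carbon bond forms, a carbon-carbon bond breaks, a carbon-nitrogen single bond becomes a double bond and a carbon-carbon double bond becomes a single bond; the steps of its class, steps that start from one molecule, taken from a public data set and computed anew, all share this pattern of bonds between the same elements. Of a structure only the changing bonds, and which of them have an atom in common, decide on membership; 10 non-hydrogen atoms is the largest member's size.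

Within the one molecule, C9 changes its partner. C9-C4 forms between the two methylene carbons, and C9-C1 breaks. C1-C4 drops to a single bond, and C1-N5 rises to a double bond. Three of the four changing bonds meet at C1. At the saddle point, C1, C4 and C9 form a three-membered ring of reacting atoms, and N5 lies outside that ring. The skeleton branches at C1 in the reactant, whereas in `N#C[CH2:9][CH2:4][C-:1]=[NH2+:5]` an unbranched chain runs from the cyano group through C9 and C4 to C1. C1 now has N5 and C4 as its two neighbours and carries a formal negative charge, and N5 bears two hydrogens and a formal positive charge.

In this class one molecule passes through the saddle point; its barriers here are measured from the minimum at the reactant end of the path, at B3LYP-D3(BJ)/def2-SVP, on that level's own geometries and harmonic frequencies, the gas ideal at 1 atm, 298.15 K. A free energy of activation holds more than the electronic barrier: the changes in zero-point energy and thermal enthalpy, and the entropy change times minus the temperature. In electronic energy the barrier is 80.3 kcal/mol, in free energy 78.2 kcal/mol: this step's correction comes to -2.1 kcal/mol. Among 110 steps of this class the correction runs from -2.5 kcal/mol to -0.8 kcal/mol in four cases of five, with -1.6 kcal/mol as its median; the step told here lies inside that range. With only the electronic barrier of a further step in hand: take off 1.6 kcal/mol, keep 0.9 kcal/mol as margin; at least four of five counted steps lay inside. Here: 78.7 kcal/mol with the median correction, 78.2 kcal/mol by the calculation: 0.5 kcal/mol apart, inside the margin.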